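From `F[C:2]F.C[C:5](Br)=[CH2:9]>>C[C@:5]1(Br)[C:2](F)(F)[CH2:9]1` the forecaster inferred a singlet carbene adding to a carbon-carbon double bond to give a ring bearing two fluorines. The step drawn here, read from left to right, is an addition of a singlet carbene to an alkene (cyclopropanation). Partner A is `F[C:2]F`, which bears C2, and partner B is `[CH2:9]=[C:5](C)Br`, which bears C5 and C9. In partner A, C2 carries the two fluorines and nothing else. In partner B, C5 carries a methyl group and a bromine, C9 is the bare methylene end, and the two are joined by the double bond. Two bonds form, C2-C9 and C2-C5, and C9-C5 drops to a single bond, so a three-membered ring of C2, C5 and C9 closes in the product.

The forecaster pictured the empty p orbital of C2 reaching toward the double bond, so the two new bonds should differ in length at the transition state. The forecaster judged C5 to be the more substituted end. An electrophilic carbene should go for the less encumbered methylene end C9. It reasoned that the methyl group would donate electron density toward the positive character developing at C5 once bonding engaged C9. Bromine could also help to spread that charge. The forecaster expected C2-C9 to be the shorter and more developed bond at the transition state, and it expected C2-C5 to trail. Both bonds should still be long at that point. The forecaster argued that the carbene was a relatively weak electrophile and that the overall change was strongly exothermic. It concluded that the transition state should be early. The forecaster reasoned that the fluorine lone pairs donated strongly into the empty p orbital of C2. That donation should stabilise the carbene and raise the climb from the weakly bound complex of the two partners. A real barrier should remain above that complex.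

The calculation locates a saddle point with a single imaginary frequency of 354i cm-1. Along the path the bonds change in one stage. The optimised structure has C2-C9 at 1.99 Å at the transition state, and the ring of the product has C2-C9 at 1.49 Å at the product end of the path. The blind forecast of 2.25 Å for C2-C9 at the transition state came out 0.26 Å too long. The other new bond stands at C2-C5 at 1.49 Å at the product end of the path in the ring, and the saddle point holds C2-C5 at 2.61 Å at the transition state. The forecast of 2.55 Å for C2-C5 came out 0.06 Å too short, which counts as a hit. Side by side, C2-C9 at the transition state, 1.99 Å, is shorter than C2-C5, 2.61 Å.

For the energetics of the step, energies are given in electronic energy at ωB97M-V/def2-TZVP//B3LYP-D3(BJ)/def2-SVP in the gas phase, unless something else is named, and a barrier is counted from the complex of the two partners. The closure of the ring carries a reaction energy in electronic energy between the minima at the two ends of the path at ωB97M-V/def2-TZVP//B3LYP-D3(BJ)/def2-SVP in the gas phase that comes to -44.5 kcal/mol. Continuum media come in next, with two models for each of two solvents. Going from the gas phase to a conductor-like polarizable continuum model of acetonitrile at B3LYP-D3(BJ)/def2-SVP, in electronic energy, moves the barrier, counted from the separated molecules, by 0.3 kcal/mol, which counts as about the same. Going from the gas phase to the SMD (solvation model based on density) continuum model of acetonitrile at B3LYP-D3(BJ)/def2-SVP, in electronic energy, lowers the barrier, counted from the separated molecules, by 1.9 kcal/mol. Going from the gas phase to a conductor-like polarizable continuum model of toluene at B3LYP-D3(BJ)/def2-SVP, in electronic energy, moves the barrier, counted from the separated molecules, by 0.2 kcal/mol, which counts as about the same. Going from the gas phase to the SMD (solvation model based on density) continuum model of toluene at B3LYP-D3(BJ)/def2-SVP, in electronic energy, lowers the barrier, counted from the separated molecules, by 1.8 kcal/mol. The comparison of methods returns to the isolated pair. On the geometries optimised at B3LYP-D3(BJ)/def2-SVP, the saddle point's and those of the minima on both sides, the barrier in electronic energy above the complex of the two partners in the gas phase comes to 4.5 kcal/mol at B3LYP-D3(BJ)/def2-SVP, 5.2 kcal/mol at B3LYP/6-31G(d), 7.1 kcal/mol at M06-2X/6-31G(d), 3.8 kcal/mol at PBE0-D3(BJ)/def2-TZVP and 10.5 kcal/mol at ωB97M-V/def2-TZVP. The blind forecast of 9.0 kcal/mol for the barrier in electronic energy above the complex of the two partners at ωB97M-V/def2-TZVP//B3LYP-D3(BJ)/def2-SVP in the gas phase came out 1.5 kcal/mol too low, which counts as a hit.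

Turning from heights to the frontier orbitals, partner A brings the LUMO of partner A at -2.4 eV at B3LYP-D3(BJ)/def2-SVP and the HOMO of partner A at -8.2 eV at B3LYP-D3(BJ)/def2-SVP. Partner B brings the HOMO of partner B at -6.9 eV at B3LYP-D3(BJ)/def2-SVP and the LUMO of partner B at -0.1 eV at B3LYP-D3(BJ)/def2-SVP. The gap from the HOMO of partner B to the LUMO of partner A at B3LYP-D3(BJ)/def2-SVP, 4.5 eV, is smaller than the gap from the HOMO of partner A to the LUMO of partner B at B3LYP-D3(BJ)/def2-SVP, 8.1 eV.

For the electronic structure of the saddle point, the bond orders are of Wiberg's kind, in the IAO basis and the charges are IAO charges, at B3LYP-D3(BJ)/def2-SVP. The bond order of C2-C9 at the transition state, 0.44, is larger than that of C2-C5, 0.29. The drawn double bond C9-C5 shows a C9-C5 bond order of 1.51 at the transition state. Expressed as progress, C2-C9 has covered 44% of the way to its product bond order, and C2-C5 has covered 29% of the way to its product bond order. For the motion across the saddle point, C2-C9 makes up 79% of the stretching of the two forming bonds in the imaginary mode, and C2-C5 makes up 21% of the stretching of the two forming bonds in the imaginary mode. The structure has a synchronicity of 0.80 at the transition state. On average the two forming bonds stand at 37% of their change in bond order at the transition state. The blind forecast that the transition state would be early holds: this is an early transition state.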